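The structures as drawn are `O=C(C(F)(F)F)[C:9](CCC/[CH:3]=[CH:8]/[CH:7]=[CH2:1])=[CH2:4]>>O=C(C(F)(F)F)[C@:9]12CCC[C@@H:3]1[CH:8]=[CH:7][CH2:1][CH2:4]2`. C9 carries the trifluoroacetyl group and is also the inner carbon of the terminal double bond C4-C9. A chain of three methylene groups links C9 to C3, and C3 is one end of a conjugated pair of double bonds whose other end is the methylene carbon C1.

As drawn, from left to right, this step is an intramolecular Diels-Alder reaction.

Two bonds form, C1-C4 and C3-C9. C4-C9, C1-C7 and C8-C3 each drop to a single bond, while C7-C8 rises to a double bond. In the drawn product a five-membered ring shares one bond with a six-membered ring. At the saddle point of this path the ring fusion is trans, and the carbonyl group is s-trans, its oxygen on the side of its bond to C9 away from the double bond C4-C9.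

From the structures alone, the trifluoromethyl ketone would be expected to lower the barrier by polarizing the double bond C4-C9. The forecaster reasoned that the short tether would hold the reacting units together at low entropic cost. It also expected the tether to place the barrier somewhat above that of the same cycloaddition between separate partners. The trans fusion and the s-trans carbonyl group were expected to push the barrier further up. The forecaster reasoned that trading two pi bonds for two sigma bonds would release a large amount of energy. The new five-membered ring and the quaternary centre were expected to offset part of that release.

Energies are given in electronic energy at ωB97M-V/def2-TZVP//B3LYP-D3(BJ)/def2-SVP in the gas phase, unless something else is named, and a barrier is counted from the reactant at its lowest located minimum.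

The calculation arrives at a barrier in electronic energy above the reactant at its lowest located minimum at ωB97M-V/def2-TZVP//B3LYP-D3(BJ)/def2-SVP in the gas phase that comes to 24.9 kcal/mol. The blind forecast of 21.0 kcal/mol for the barrier in electronic energy above the reactant at its lowest located minimum at ωB97M-V/def2-TZVP//B3LYP-D3(BJ)/def2-SVP in the gas phase came out 3.9 kcal/mol too low.

Now the other kinds of energy for this saddle point. Zero-point energy brings a barrier in electronic energy with zero-point energy above the reactant at its lowest located minimum at ωB97M-V/def2-TZVP//B3LYP-D3(BJ)/def2-SVP in the gas phase that comes to 25.7 kcal/mol. Enthalpy comes in with a barrier in enthalpy above the reactant at its lowest located minimum at ωB97M-V/def2-TZVP//B3LYP-D3(BJ)/def2-SVP in the gas phase that comes to 24.4 kcal/mol.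

The standard state of a free energy is the reference pressure or concentration to which every species is referred.

The harmonic treatment yields a barrier in free energy (harmonic, 1 atm) above the reactant at its lowest located minimum at ωB97M-V/def2-TZVP//B3LYP-D3(BJ)/def2-SVP in the gas phase that comes to 28.4 kcal/mol. Its counterpart at the other standard state is a barrier in free energy (harmonic, 1 M) above the reactant at its lowest located minimum at ωB97M-V/def2-TZVP//B3LYP-D3(BJ)/def2-SVP in the gas phase that comes to 28.4 kcal/mol. A second treatment of the low modes gives a barrier in free energy (low modes after Grimme, 1 atm) above the reactant at its lowest located minimum at ωB97M-V/def2-TZVP//B3LYP-D3(BJ)/def2-SVP in the gas phase that comes to 27.3 kcal/mol. That treatment at the other standard state stands at a barrier in free energy (low modes after Grimme, 1 M) above the reactant at its lowest located minimum at ωB97M-V/def2-TZVP//B3LYP-D3(BJ)/def2-SVP in the gas phase that comes to 27.3 kcal/mol.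

Where does the count begin? The figures so far share one zero, the reactant at its lowest located minimum. The path has a starting point of its own, with a barrier in electronic energy above the minimum at the reactant end of the path at ωB97M-V/def2-TZVP//B3LYP-D3(BJ)/def2-SVP in the gas phase that comes to 23.3 kcal/mol.

Now the end of the path. The step shows a reaction energy in electronic energy between the minima at the two ends of the path at B3LYP-D3(BJ)/def2-SVP in the gas phase that comes to -29.2 kcal/mol. It also has a reaction energy in electronic energy between the minima at the two ends of the path at ωB97M-V/def2-TZVP//B3LYP-D3(BJ)/def2-SVP in the gas phase that comes to -32.7 kcal/mol. The two sides show a reaction energy in electronic energy between the separate, relaxed molecules of the two sides at ωB97M-V/def2-TZVP//B3LYP-D3(BJ)/def2-SVP in the gas phase that comes to -31.0 kcal/mol. The blind forecast of -38.0 kcal/mol for the reaction energy in electronic energy between the separate, relaxed molecules of the two sides at ωB97M-V/def2-TZVP//B3LYP-D3(BJ)/def2-SVP in the gas phase came out 7.0 kcal/mol too low.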